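`[CH:6]#[N+:1][NH-:3].Brc1ccc([C:7]#[CH:2])cc1`

Let us start with what has to be made and broken: C6-C7 and N3-C2 are the two new bonds, and no bond is drawn as breaking outright. Here is the step on the board: `[CH:6]#[N+:1][NH-:3].Brc1ccc([C:7]#[CH:2])cc1>>Brc1ccc(-[c:7]2[cH:6][n:1][nH:3][cH:2]2)cc1`. The step drawn here, read from left to right, is a 1,3-dipolar cycloaddition of a nitrile imine to an alkyne.

Take the left-hand partner atom by atom. C6 carries one hydrogen and is joined to N1 by a triple bond. N1 bears the formal positive charge and is joined to N3 by a single bond. N3 carries one hydrogen and bears the formal negative charge. So this partner is a chain of three heavy atoms, with C6 and N3 as its two ends.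

Now the other partner. C7 and C2 are joined by a triple bond. C2 carries one hydrogen, and C7 carries a benzene ring with a bromine para to C7.

On the right of the arrow we have a five-membered ring made of C7, C6, N1, N3 and C2, and the bromine-bearing benzene ring hangs on C7. C6-N1 and C7-C2 are triple bonds on the left and ring bonds on the right. C6 is joined to C7 and N3 to C2, so the two ends of the chain close onto the two ends of the triple bond.

Two conventions go on the board now, and they hold for everything that comes. Unless something else is named, an energy here is an electronic energy at B3LYP-D3(BJ)/def2-SVP in the gas phase and a barrier is counted from the complex of the two partners. For the bonds, the bond orders are of Wiberg's kind, in the IAO basis.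

With that settled, we can walk along the path from the left-hand side. Where does the transition state lie? The transition state is reached at 22% of the stretch of the path in which the bonds change. Is that an early or a late transition state? Judged by how far the bond changes have come at the transition state, 17% on average (under 40% early, over 60% late), the transition state is early; the per cent of the stretch says where it lies on the way, which is another measure.

Now the four atoms that have to pair up, C6 with C7 and N3 with C2. 22% into the stretch of the path in which the bonds change, the electronic energy at B3LYP-D3(BJ)/def2-SVP in the gas phase stands at 11.4 kcal/mol above the complex of the two partners; C6-C7 is 2.34 Å long (bond order 0.22), N3-C2 is 2.36 Å long (0.22).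

How high is the climb to this saddle point? The calculation gives an 11.4 kcal/mol barrier above the complex of the two partners, in electronic energy at B3LYP-D3(BJ)/def2-SVP in the gas phase; beside it stands a 12.8 kcal/mol barrier above the complex of the two partners, in electronic energy at ωB97M-V/def2-TZVP//B3LYP-D3(BJ)/def2-SVP in the gas phase.

The path has a single stage.

We keep our eyes on the same pairs of atoms, C6 with C7 and N3 with C2. 75% into the stretch of the path in which the bonds change, the electronic energy at B3LYP-D3(BJ)/def2-SVP in the gas phase stands at 48.2 kcal/mol below the complex of the two partners; C6-C7 is 1.66 Å long (bond order 1.00), N3-C2 is 1.79 Å long (0.92).

From the point at 75% of that stretch the energy has 56.8 kcal/mol yet to fall to the minimum at the product end of the path. The calculation finds a reaction energy that comes to -105.0 kcal/mol between the minima at the two ends of the path, in electronic energy at B3LYP-D3(BJ)/def2-SVP in the gas phase.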